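`COc1ccccc1[S@@+:7]([CH2-:4])[CH2:3][CH3:1]>>COc1ccccc1[S:7][CH3:4].[CH2:3]=[CH2:1]`

`c1c[c:2]([S@@+:7]([CH2-:4])[CH2:3][CH3:1])ccn1>>c1c[c:2]([S:7][CH3:4])ccn1.[CH2:3]=[CH2:1]`

The two reactions drawn here belong to one class: read from left to right, each is an alpha',beta elimination of a free sulfonium ylide over five centres, the ylide carbon taking the beta hydrogen, giving an alkene and a sulfide.

The 2-methoxyphenyl member and the 4-pyridyl member share the same working part: a positively charged sulfur, S7, bonded to three carbon groups. One of these is a bare methylene, C4, which carries the negative charge. Another is an ethyl group, joined to S7 through C3, with H1 on its methyl carbon, C1. In both members, the H1-C4 bond forms, while the H1-C1 and C3-S7 bonds break. C1-C3 rises to a double bond. S7 ends up as a neutral sulfur, and C4 becomes a methyl group on it.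

The third group on S7 is the one that changes, and it sits directly on an atom that loses a bond. In the 2-methoxyphenyl member it is a benzene ring, with a methoxy group on the ring carbon next to the one bonded to sulfur. In the 4-pyridyl member it is a pyridine ring, with the ring nitrogen across from the carbon bonded to sulfur. Each reaction gives ethene from C1 and C3, along with a methyl sulfide: `COc1ccccc1SC` from the 2-methoxyphenyl member and `CSc1ccncc1` from the 4-pyridyl member.

One set of geometries, from B3LYP-D3(BJ)/def2-SVP, serves both kinds of energy, and the harmonic frequencies come from there too; which barrier is the lower is said only for gaps over 1.0 kcal/mol; all barriers here come from one level, B3LYP-D3(BJ)/def2-SVP, in the gas phase; both members' barriers are counted from the reactant at its lowest located minimum; the free energies are for 298.15 K, each molecule taken as an ideal gas at 1 atm.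

The 2-methoxyphenyl member's barrier stands at 12.5 kcal/mol and the 4-pyridyl member's at 11.2 kcal/mol in electronic energy; the 4-pyridyl member's is the lower by 1.3 kcal/mol.

In free energy the barrier is 10.2 kcal/mol for the 2-methoxyphenyl member and 9.4 kcal/mol for the 4-pyridyl member; with 0.8 kcal/mol between the two, the barriers are too close to call.

With the change of the kind of energy the 2-methoxyphenyl member's barrier moves by -2.3 kcal/mol and the 4-pyridyl member's by -1.8 kcal/mol; taken as the 4-pyridyl member's barrier less the 2-methoxyphenyl member's, the gap is -1.3 kcal/mol in electronic energy and -0.8 kcal/mol in free energy, a move of 0.5 kcal/mol.

Over 51 counted pairs, made of 49 reactions of this class, 2.2 kcal/mol is the median size of a barrier's move and 0.3 kcal/mol that of a gap's; eight of ten gaps move by 0.7 kcal/mol or less; 17 of the pairs have a gap that is called in electronic energy: in free energy the order is kept in 13 of these, turned round in none and too close to call in 4; this pair is among those counted.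

For a further pair of this class, the gap in electronic energy stands for the gap in free energy, give or take 0.7 kcal/mol in eight cases of ten; against a gap's 0.3 kcal/mol, a barrier's own median move is 2.2 kcal/mol: twice as much or more; these numbers are on the change of the kind of energy alone, not on how true the harmonic treatment is.

The gap of this pair moves by 0.5 kcal/mol, which lies within the 0.7 kcal/mol that covers eight cases of ten; and the order that is called in electronic energy cannot be called in free energy.

How often such an estimate holds was counted on some computed cases of the class; for further cases it may hold less often.

Outside that comparison, on the same geometries, the more reliable ωB97M-V/def2-TZVP gives electronic barriers of 21.5 kcal/mol for the 2-methoxyphenyl member and 20.6 kcal/mol for the 4-pyridyl member.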